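The question asks which bonds change in the step below, how high its barrier is, and what margin to keep on a further reaction of the same class. The structures `C/[C:9](=[N:3]\c1ccco1)[O:4][c:7]1ccccc1>>C[C:9]([N:3](c1ccco1)[c:7]1ccccc1)=[O:4]` put a methyl group on C9, a furan ring on N3 and a phenyl ring on O4.

The step drawn here, read from left to right, is a Chapman rearrangement.

In the starting molecule, C9 bears the methyl group, a double bond to N3 and a single bond to O4. N3 carries the furan ring, a five-membered ring of four carbons and one oxygen, joined to N3 through the ring carbon next to that ring oxygen. The furan ring has no further substituent. O4 links C9 to C7, and C7 is one of the six carbons of the phenyl ring. The two ring carbons beside C7 each bear a hydrogen, and the phenyl ring also has no further substituent. Neither N3 nor O4 bears a formal charge, and the drawn equation has one reactant and one product, which are isomers.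

Four bonds change between these labelled atoms. C7-N3 forms and C7-O4 breaks, so the phenyl group is bonded to nitrogen in the product. O4-C9 rises to a double bond, and C9-N3 drops to a single bond. The bonds of the methyl group and those within both rings stay as drawn. New in the product are a carbonyl group at C9, with O4 bearing no further group, and a nitrogen with three single bonds, to C9, to the furan ring and to C7.

Both barriers count from the reactant at its lowest located minimum, at B3LYP-D3(BJ)/def2-SVP in the gas phase, with geometries and harmonic frequencies of that level; in this class one molecule passes through the saddle point. The energy that vibrations keep at absolute zero, the zero-point energy, differs between starting point and saddle point: that difference is added. This reaction's barrier: 44.5 kcal/mol in electronic energy, 42.6 kcal/mol with zero-point energy; the correction is -1.9 kcal/mol. 127 reactions of the class are counted: their median correction is -1.7 kcal/mol, and four of five run from -1.9 kcal/mol to -1.4 kcal/mol. Among these reactions a correction of -1.7 kcal/mol brought the electronic barrier to the one with zero-point energy, within a margin of 0.3 kcal/mol, in at least four cases in five. For this reaction the median correction gives 42.8 kcal/mol, the computed barrier 42.6 kcal/mol: a gap of 0.2 kcal/mol, inside the margin.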